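What can be read off the drawing before any number is asked for? The reactant `C=C1C[O:4][C:2](=O)[O:8][C:7]1=C` is a six-membered ring. In it the carbonyl carbon C2 sits between two ring oxygens, O4 and O8. O4 carries a ring methylene group on its other side. O8 is bonded to C7, a ring carbon that bears an exocyclic methylene group, and the neighbouring ring carbon bears a second one. The products are `C=C1C[O:4][C:7]1=C`, a four-membered ring that keeps both exocyclic methylene groups, and `O=[C:2]=[O:8]`. To get there, C7-O8 breaks, C2-O4 breaks, and C7-O4 forms. The four atoms C2, O4, C7 and O8 are all that is involved.

What would one say with nothing but these drawings? The forecaster reasoned from the reverse reaction, where it pictured the ring oxygen attacking the carbonyl carbon and O8 swinging onto C7 only afterwards. Run forward, C7-O8 should then loosen before C2-O4 gives way. The forecaster thought that this gap in timing would split the path into two stages over one saddle point. It reasoned that a stable carbonate is given up for a small ring, so the transition state should be late. The forecaster expected a high barrier, since it counted two strong carbon-oxygen bonds given up against one gained.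

Each of these claims needs a number, and each number needs a convention. For the energies, the level is B3LYP-D3(BJ)/def2-SVP in the gas phase and the energies are given in electronic energy, unless something else is named; a barrier is counted from the minimum at the reactant end of the path. For the bonds, bond orders are Wiberg bond orders in the IAO basis and charges are IAO charges.

Where do the three bonds stand at a point near the reactant end, and what has been paid there? The calculation finds that at 26% of the stretch of the path in which the bonds change the electronic energy at B3LYP-D3(BJ)/def2-SVP in the gas phase is 44.4 kcal/mol above the minimum at the reactant end of the path, with C7-O4 at 2.09 Å (bond order 0.08), C7-O8 at 1.70 Å (0.76), C2-O4 at 1.42 Å (0.89). The thing to watch from here on is the contact between O4 and C7, set against the two bonds that are to be given up.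

How high is the top? The path passes over a barrier in electronic energy above the minimum at the reactant end of the path at B3LYP-D3(BJ)/def2-SVP in the gas phase that comes to 73.2 kcal/mol. Does a second functional with another basis set change the answer? On the same geometries it yields a barrier in electronic energy above the minimum at the reactant end of the path at ωB97M-V/def2-TZVP//B3LYP-D3(BJ)/def2-SVP in the gas phase that comes to 72.6 kcal/mol. On the height, then: the blind forecast of 55.0 kcal/mol for the barrier in electronic energy above the minimum at the reactant end of the path at B3LYP-D3(BJ)/def2-SVP in the gas phase lies 18.2 kcal/mol under the calculated value.

Where along the bond changes does that top lie? In the computed path the transition state comes at 54% of the stretch of the path in which the bonds change. The blind forecast that the transition state would be late does not hold: judged by how far the bond changes have come, the transition state is central.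

What is left to do beyond the top? Look again at the same three distances on the product side, where at 75% of the stretch of the path in which the bonds change the electronic energy at B3LYP-D3(BJ)/def2-SVP in the gas phase is 55.7 kcal/mol above the minimum at the reactant end of the path, with C7-O4 at 1.60 Å (bond order 0.82), C7-O8 at 2.17 Å (0.07), C2-O4 at 1.78 Å (0.34).

Which of the two breaking bonds goes first is the next thing to ask. The midpoints are what there is to go by: C7-O8 reaches half of its change at 45% of the stretch of the path in which the bonds change, and C2-O4 reaches half of its change at 59% of that stretch. As to the sequence, the blind forecast that C7-O8 would change before C2-O4 along the path has the numbers leaning in its favour: they put C7-O8 ahead, though not by enough on every measure for a firm call.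

The remaining question concerns the course of the path as a whole, and here the forecast that the path would run in two stages does not hold: along the path the bonds change in one stage.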